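`CC(=O)/[CH:2]=[N+:7](/C)[O-:3].C[C:9]#[CH:6]`

Two bonds have to be made: C2-C6 forms and O3-C9 forms. None is broken outright. The partners are `CC(=O)/[CH:2]=[N+:7](/C)[O-:3]`, in which the carbon C2 is doubly bonded to the positively charged nitrogen N7 and N7 carries the negatively charged oxygen O3, and `C[C:9]#[CH:6]`, whose triple bond joins the unsubstituted carbon C6 to the methyl-bearing carbon C9. C2 also carries an acetyl group, and N7 a methyl group. As drawn, C2-N7 drops to a single bond, and the triple bond C6-C9 is a double bond in the product. The product `CC(=O)[C@H:2]1[N:7](C)[O:3][C:9](C)=[CH:6]1` holds a ring of five atoms, in which O3 is attached to the methyl-bearing alkene carbon and C2 to the alkene carbon with the hydrogen; the formal charges on N7 and O3 are gone. At the transition state the reacting atoms C2, N7, O3, C9 and C6 form a ring of five atoms, and the carbonyl of the acetyl group is s-trans to the reacting double bond C2-N7.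

The structures leave several things open. Does the path pass through an intermediate, or does the ring close in a single passage? Where in the course of the bond changes does the energy maximum lie? How long are the two new contacts at given points, and what bond orders do they have there? How high is the barrier?

Two conventions are needed for what comes next. Throughout, charges are IAO charges and bond orders are Wiberg bond orders in the IAO basis. Likewise, energies are given in electronic energy at B3LYP-D3(BJ)/def2-SVP in the gas phase, unless something else is named, and a barrier is counted from the complex of the two partners.

On the question of an intermediate, the path runs in one stage. The path can then be followed from the reactant end, with attention to the two contacts between the partners, from C2 to C6 and from O3 to C9. On the way up, at 25% of the stretch of the path in which the bonds change the electronic energy at B3LYP-D3(BJ)/def2-SVP in the gas phase is 12.9 kcal/mol above the complex of the two partners, with C2-C6 at 2.34 Å (bond order 0.18), O3-C9 at 2.27 Å (0.16).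

The next thing to locate is the maximum itself. In the calculation, the transition state lies at 39% of the stretch of the path in which the bonds change, and judged by how far the bond changes have come, the transition state is early. How much does it take to get there? The optimised structures yield a barrier of 15.3 kcal/mol in electronic energy above the complex of the two partners at B3LYP-D3(BJ)/def2-SVP in the gas phase. A single-point energy on the same geometries leads to a barrier of 17.2 kcal/mol in electronic energy above the complex of the two partners at ωB97M-V/def2-TZVP//B3LYP-D3(BJ)/def2-SVP in the gas phase.

Beyond the maximum the question is where each new bond reaches the midpoint of its change. For the carbon-carbon bond, C2-C6 is half changed at 50% of the stretch of the path in which the bonds change; for the carbon-oxygen bond, O3-C9 is half changed at 57% of that stretch.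

What remains is to look at the same two distances on the product side, together with the energy relative to the starting complex. There, at 73% of the stretch of the path in which the bonds change the electronic energy at B3LYP-D3(BJ)/def2-SVP in the gas phase is 5.2 kcal/mol below the complex of the two partners, with C2-C6 at 1.76 Å (bond order 0.81), O3-C9 at 1.77 Å (0.71).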